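A forecaster was handed the structures, the bonds that change and the question, and saw no number from any calculation. What it could not see was the height of the barrier, the lengths of the two changing bonds at the top of the climb, or the shape of the transition state.

The reaction as drawn is `Cn1cc[n:7]c1.C1CC[CH:4]([Br:3])CC1>>Cn1cc[n+:7]([CH:4]2CCCCC2)c1.[Br-:3]`.

As drawn, from left to right, this step is a Menshutkin-type alkylation of an azine or azole at nitrogen by an alkyl halide.

Partner A is `Cn1cc[n:7]c1`, which bears N7, and partner B is `[Br:3][CH:4]1CCCCC1`, which bears Br3 and C4.

Partner A is a five-membered ring with a methyl group on one nitrogen, and the other ring nitrogen, N7, carries no substituent. Partner B is a six-membered carbon ring, and C4 is the ring carbon that bears Br3. N7-C4 forms and C4-Br3 breaks, so two neutral molecules end as a ring cation and a bromide anion. The product keeps both rings, now joined through N7, and the formal positive charge stands on N7. The nitrogen with the methyl group has no bond that changes.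

From these structures the forecaster judged the neutral ring nitrogen a decent attacker, though not a strong one. It thought the ring carbon bearing bromine would be awkward to reach from the back. It expected bromide to leave readily, and it expected the medium to ease the cost of building charge. The forecaster inferred a single figure for the barrier from these points. For the geometry, the forecaster reasoned that a neutral attacker must build considerable charge on the way up, so the bond to nitrogen should be well along and the carbon-bromine bond clearly stretched. It expected both partial bonds to be moderately long at the top. The forecaster concluded that the transition state would be central.

Now the optimised structures. Two yardsticks come from the minima: a C4-Br3 distance of 2.02 Å at the reactant end of the path and an N7-C4 distance of 1.48 Å at the product end of the path. How long are the two bonds at the top of the climb? The saddle point has an N7-C4 distance of 2.46 Å at the transition state.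

The forecast of 2.10 Å for N7-C4 proved 0.36 Å too short.

The bond to bromine comes out with a C4-Br3 distance of 2.70 Å.

The forecast of 2.45 Å for C4-Br3 proved 0.25 Å too short.

The three reacting atoms show an angle N7-C4-Br3 of 150° at the transition state.

How much of each bond's change has happened by that point? Bond orders come in here, and the charges are IAO charges and the bond orders are of Wiberg's kind, in the IAO basis, at B3LYP-D3(BJ)/ma-def2-SVP (with p functions on hydrogen). The saddle point has N7-C4 with a bond order of 0.17 at the transition state and C4-Br3 with a bond order of 0.36. N7-C4 has made 18% of its change in bond order, and C4-Br3 has made 61% of its change in bond order. The two forming and breaking bonds have made 40% of their change in bond order on average. As to the look of the saddle point, the blind forecast that the transition state would be central does not hold: this is an early transition state. C4-Br3 is further along than N7-C4 at the transition state. Along the path the bonds change in one stage.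

Where does the electron density sit at that geometry? Start with the attacking atom. The calculation sets a charge of -0.41 e on N7 at the reactant end of the path beside a charge of -0.32 e on N7 at the transition state. The carbon in the middle has a charge of -0.08 e on C4 at the reactant end of the path and then a charge of 0.14 e on C4 at the transition state. The bromine has a charge of -0.19 e on Br3 at the reactant end of the path and then a charge of -0.72 e on Br3 at the transition state. Counted by whole molecules, partner A has given up 0.14 e of charge at the transition state, and partner B has taken up 0.14 e of charge at the transition state.

That leaves the energies, and unless something else is named, barriers are counted from the complex of the two partners and given in electronic energy, in a conductor-like polarizable continuum model of acetonitrile, at ωB97X-D/def2-TZVP//B3LYP-D3(BJ)/ma-def2-SVP (with p functions on hydrogen); the geometries were optimised in that medium too. What does it cost to bend the two molecules into the shapes they have at the saddle point? The electronic distortion energy of partner B at B3LYP-D3(BJ)/ma-def2-SVP (with p functions on hydrogen) in a conductor-like polarizable continuum model of acetonitrile, 23.6 kcal/mol, is larger than that of partner A, 0.1 kcal/mol. Set against that cost stands an electronic interaction energy of -6.6 kcal/mol between the two distorted partners at the transition state at B3LYP-D3(BJ)/ma-def2-SVP (with p functions on hydrogen) in a conductor-like polarizable continuum model of acetonitrile.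

What does the medium do for the climb? The barrier, counted from the separated molecules, falls by 6.3 kcal/mol on the way from the gas phase into a conductor-like polarizable continuum model of acetonitrile, at B3LYP-D3(BJ)/ma-def2-SVP (with p functions on hydrogen), both on the geometries optimised in a conductor-like polarizable continuum model of acetonitrile, in electronic energy. Over the whole step, from one end to the other, the calculation arrives at a reaction energy that comes to -25.9 kcal/mol between the minima at the two ends of the path, in electronic energy at ωB97X-D/def2-TZVP//B3LYP-D3(BJ)/ma-def2-SVP (with p functions on hydrogen) in a conductor-like polarizable continuum model of acetonitrile.

Last comes the height of the climb itself, the figure a chemist planning this alkylation would ask for at the start. The barrier in electronic energy above the complex of the two partners in a conductor-like polarizable continuum model of acetonitrile, always with the saddle point and the minima on both sides as optimised at B3LYP-D3(BJ)/ma-def2-SVP (with p functions on hydrogen), comes to 15.4 kcal/mol at B3LYP-D3(BJ)/ma-def2-SVP (with p functions on hydrogen), 15.7 kcal/mol at B3LYP-D3(BJ)/def2-TZVP, 19.4 kcal/mol at PBE0-D3(BJ)/def2-TZVP, 19.8 kcal/mol at ωB97M-V/def2-TZVP and 20.6 kcal/mol at ωB97X-D/def2-TZVP. The blind forecast of 23.0 kcal/mol for the barrier in electronic energy above the complex of the two partners at ωB97X-D/def2-TZVP//B3LYP-D3(BJ)/ma-def2-SVP (with p functions on hydrogen) in a conductor-like polarizable continuum model of acetonitrile proved 2.4 kcal/mol too high.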